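How high is the barrier of this reaction, and what exactly does that one number stand for?

Good question, and we should begin with the drawing: `Br/[CH:9]=[CH:5]/[CH:1]=[CH2:2].c1cncc(C[CH:6]=[O:4])c1>>Br[C@H:9]1[CH:5]=[CH:1][CH2:2][O:4][C@H:6]1Cc1cccnc1`. Bromine sits on C9, at one end of the chain C9, C5, C1, C2, and the other end, C2, is a bare methylene end. C6 is the aldehyde carbon, double-bonded to O4, and it carries a methylene group joined to a pyridine ring. Two bonds form, C9-C6 and C2-O4, and they close a six-membered ring. C9-C5, C1-C2 and C6-O4 each drop to a single bond, while C5-C1 rises to a double bond. The transition state is endo, with its reacting atoms in a ring of six.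

The step drawn here, read from left to right, is a hetero-Diels-Alder reaction of a diene with a heterodienophile.

What might one predict from the structures alone? The forecaster reasoned that a carbonyl group would be a poor partner for this diene, since its pi bond is strong. The forecaster judged that the pyridylmethyl group on C6 would give the aldehyde little activation. The bromine on C9 was expected to change the reactivity of the diene very little. The forecaster thought both groups would get in the way at the forming C9-C6 bond. All of this should push the barrier up. For the overall energy, the forecaster reasoned that trading two pi bonds for two sigma bonds should release energy, and that losing the strong carbonyl pi bond would make the release smaller than in an all-carbon ring closure.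

Now for the numbers, and one convention comes with them: here the level is ωB97M-V/def2-TZVP//B3LYP-D3(BJ)/def2-SVP in the gas phase, energies are told in electronic energy and a barrier is measured from the separated molecules, save where something else is named. Counted that way, the calculation gives a 22.7 kcal/mol barrier above the separated molecules, in electronic energy at ωB97M-V/def2-TZVP//B3LYP-D3(BJ)/def2-SVP in the gas phase. Concerning this climb, the blind forecast of 30.0 kcal/mol for the barrier in electronic energy above the separated molecules at ωB97M-V/def2-TZVP//B3LYP-D3(BJ)/def2-SVP in the gas phase was 7.3 kcal/mol too high.

But where does the count start? The two partners can first settle into a complex, and that minimum is a starting point of its own. From there, the same saddle point stands behind a 28.2 kcal/mol barrier above the complex of the two partners, in electronic energy at ωB97M-V/def2-TZVP//B3LYP-D3(BJ)/def2-SVP in the gas phase. Counted from the complex of the two partners the barrier in electronic energy at B3LYP-D3(BJ)/def2-SVP in the gas phase is 7.5 kcal/mol higher than counted from the separated molecules. One caution: in a basis of this size each partner borrows the other's basis functions once the two are close, which lowers the complex and the transition state by a few kcal/mol against the separated molecules (basis-set superposition).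

The next thing to vary is the level of theory, on unchanged geometries. With the saddle point and the minima on both sides kept as optimised at B3LYP-D3(BJ)/def2-SVP, the barrier in electronic energy above the separated molecules in the gas phase comes to 16.1 kcal/mol at B3LYP-D3(BJ)/def2-SVP, 28.7 kcal/mol at B3LYP/6-31G(d), 20.6 kcal/mol at B3LYP-D3(BJ)/def2-TZVP, 23.0 kcal/mol at M06-2X/def2-TZVP and 22.7 kcal/mol at ωB97M-V/def2-TZVP. Set against the level of the geometries, going from B3LYP-D3(BJ)/def2-SVP to B3LYP/6-31G(d)//B3LYP-D3(BJ)/def2-SVP, in electronic energy in the gas phase, raises the barrier, counted from the separated molecules, by 12.6 kcal/mol. In the same comparison, going from B3LYP-D3(BJ)/def2-SVP to B3LYP-D3(BJ)/def2-TZVP//B3LYP-D3(BJ)/def2-SVP, in electronic energy in the gas phase, raises the barrier, counted from the separated molecules, by 4.5 kcal/mol. The third shift is this: going from B3LYP-D3(BJ)/def2-SVP to M06-2X/def2-TZVP//B3LYP-D3(BJ)/def2-SVP, in electronic energy in the gas phase, raises the barrier, counted from the separated molecules, by 6.9 kcal/mol.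

And where does the step lead? The path ends with a -19.0 kcal/mol reaction energy between the minima at the two ends of the path, in electronic energy at ωB97M-V/def2-TZVP//B3LYP-D3(BJ)/def2-SVP in the gas phase. Its geometries alone carry a -17.5 kcal/mol reaction energy between the minima at the two ends of the path, in electronic energy at B3LYP-D3(BJ)/def2-SVP in the gas phase. The two sides show a -30.5 kcal/mol reaction energy between the separate, relaxed molecules of the two sides, in electronic energy at ωB97M-V/def2-TZVP//B3LYP-D3(BJ)/def2-SVP in the gas phase. The blind forecast of -17.0 kcal/mol for the reaction energy in electronic energy between the separate, relaxed molecules of the two sides at ωB97M-V/def2-TZVP//B3LYP-D3(BJ)/def2-SVP in the gas phase was 13.5 kcal/mol too high.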